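How high is the barrier in `C(c1ccc(OCC)cc1)c1c[c:7]c(c(c1)[C@H]1[C@H](O)[C@H]([C@@H]([C@@H](CO)O1)O)O)OC[CH:8]=[CH2:4]>>[CH2:4]1[CH:8]COc2[c:7]1cc(cc2[C@H]1[C@H](O)[C@@H](O)[C@@H]([C@H](O1)CO)O)Cc1ccc(OCC)cc1`, and how far apart are the two carbons that join at the saddle point?

Let's begin with the drawing. C7 carries the unpaired electron. Its neighbours in the aromatic ring are the carbon bearing the allyloxy oxygen and a ring carbon with one hydrogen. The sugar ring sits on the next ring carbon beyond the oxygen-bearing one. C8 is joined to the methylene group on the oxygen, and C4 is the terminal methylene of the alkene.

C4-C7 forms and C4-C8 drops to a single bond, which leaves the unpaired electron on C8. Read left to right, the step is a six-membered ring closure by an aryl radical onto an allyl group.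

Now think ahead from the structures. The forecaster reasoned that the unpaired electron sits in an in-plane orbital with much s character, and it reasoned that such a radical should be very reactive. One would expect a strongly exothermic closure and an early transition state with a long forming bond. The forecaster expected the tether to add some cost, and it thought that freezing the rotations of the allyl chain would add to the free energy barrier. It reasoned that the ring constraint would bring the forming bond slightly in.

Now for the calculation. The alkene of the reactant shows C4-C8 at 1.32 Å at the start of the path. The two bonds in play appear as C4-C7 measuring 2.32 Å at the saddle and C4-C8 measuring 1.34 Å in the transition state. The forecast of 2.30 Å for C4-C7 turned out 0.02 Å too short.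

For the energies, values are gas-phase free energy (1 atm, 298 K, low modes after Grimme), counted from the minimum at the start of the path. Energies and structures stem from the neural network potential OrbMol v2. This step has a barrier that comes to 8.1 kcal/mol. The blind forecast of 8.0 kcal/mol for the barrier lay 0.1 kcal/mol too low. A single initial conformer underlies the barrier.

The new ring shows C4-C7 of length 1.51 Å in the path's last minimum and C4-C8 measuring 1.48 Å at the path's end. For the whole step there is a -36.6 kcal/mol reaction energy between the path's two minima. The potential approximates ωB97M-V with def2-TZVPD.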